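The bonds to make and break come straight off the drawing: `CC(=O)[N-:8]/[N+:5](C)=[N:9]/C(F)(F)F.FC(F)[C:2]#[CH:3]>>CC(=O)[N:8]1[N:5](C)[N:9](C(F)(F)F)[C:2](C(F)F)=[CH:3]1`. Two bonds have to be made, N9-C2 and N8-C3, and no bond is cut outright. N9-N5 drops to a single bond, and C2-C3 drops to a double bond. N8-N5 is drawn single on both sides of the arrow.

Now look at what goes into the flask. The first reactant, `CC(=O)[N-:8]/[N+:5](C)=[N:9]/C(F)(F)F`, is an open chain of three nitrogens, N8, N5 and N9. N8 carries the acetyl group and the formal minus charge. N5, in the middle, carries a methyl group and the formal plus charge, and it is double-bonded to N9. N9 carries the trifluoromethyl group. The second reactant, `[CH:3]#[C:2]C(F)F`, is a terminal alkyne: C2 carries the difluoromethyl group and C3 carries the one hydrogen.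

Which end of the alkyne goes to which nitrogen? The product `CC(=O)[N:8]1[CH:3]=[C:2](C(F)F)[N:9](C(F)(F)F)[N:5]1C` settles that on the page: the acetyl nitrogen N8 is joined to the hydrogen-bearing carbon C3, and N9 is joined to C2. That product is a ring of five atoms, N8, N5, N9, C2 and C3, with the double bond between C2 and C3. The two fluorinated groups stand on neighbouring ring atoms, N9 and C2. Counting around the ring, N5 holds N8, N9 and the methyl carbon by three single bonds. N8 holds the acetyl carbon, N5 and C3, while N9 holds the trifluoromethyl carbon, N5 and C2. The formal charges of the chain are gone from the drawing, and every atom of both reactants is still there in the product.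

What does it cost to bring C3 onto N8 and C2 onto N9?

No structure was relaxed in a solvent: each number there rests on single points at the gas-phase geometries and is set against the gas phase; energies are electronic, at B3LYP-D3(BJ)/def2-SVP, the barrier counted from the complex of the two partners; 0.5 kcal/mol or less counts as about the same. For this ring closure the calculation finds a barrier of 13.1 kcal/mol in the gas phase. In acetonitrile the conductor-like model raises the barrier by 0.5 kcal/mol and SMD raises it by 0.2 kcal/mol: both count as about the same as in the gas phase. In toluene the conductor-like model raises the barrier by 0.3 kcal/mol and SMD lowers it by 0.1 kcal/mol: both count as about the same as in the gas phase. Acetonitrile and toluene leave the barrier about where the other does, 0.2 kcal/mol apart, both in the conductor-like model. Charges are IAO charges. The labelled atoms are the chain nitrogens N8, N5 and N9 and the alkyne carbons C2 and C3: N9-C2 and N8-C3 form, N9-N5 drops to a single bond, C2-C3 drops to a double bond, and N8-N5 stays drawn single. Signs aside, the labelled atoms bear 0.25 e less charge at the transition state than at the reactant end of the path. Take 100 steps computed alike whose labelled atoms bear over 0.10 e less charge, signs aside, at the transition state: acetonitrile in the conductor-like model lowers the barrier in 31 of them, leaves it about the same in 36 and raises it in 33; this step is among the 36 with about the same barrier; in SMD acetonitrile leaves this step's barrier about the same.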